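At the reactant end of the path lies a closed four-membered ring, `CC(C)(C)[C@@]1(C(F)(F)F)CC(=O)O1`, with all four of its ring bonds intact. The step, with the reacting atoms labelled, is `CC(C)(C)[C@@:1]1(C(F)(F)F)[CH2:5][C:6](=O)[O:3]1>>CC(C)(C)[C:1](C(F)(F)F)=[CH2:5].O=[C:6]=[O:3]`. The step drawn here, read from left to right, is a loss of carbon dioxide from a beta-lactone ([2+2] cycloreversion to an alkene).

The ring consists of C1, C5, C6 and O3. C1 is a fully substituted carbon: besides its ring bonds to O3 and C5 it carries a tert-butyl group and a trifluoromethyl group, and it is the one stereocentre of the molecule. C5 is a methylene group that links C1 to C6. C6 is the carbonyl carbon, with an exocyclic oxygen on a double bond and a single bond to O3, so the ring contains an ester group.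

Reading across the arrow gives the changes. C5-C6 breaks and C1-O3 breaks; these two bonds lie opposite each other in the ring and share no atom. C5-C1 rises to a double bond, which gives the alkene `[CH2:5]=[C:1](C(C)(C)C)C(F)(F)F`. O3-C6 rises to a double bond, which gives carbon dioxide, `O=[C:6]=[O:3]`. All four bonds of the ring are therefore involved, and each of the four ring atoms takes part. The tert-butyl group and the trifluoromethyl group stay on C1, C5 becomes a methylene end, and the two oxygen atoms of carbon dioxide are O3 and the former carbonyl oxygen. C1 is a stereocentre in the reactant and none in the alkene.

Three things cannot be read from the drawing. How high is the climb from the ring to the two molecules? Where on the path does the transition state lie? And do C1-O3 and C5-C6 change together or one after the other?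

For the numbers that answer these questions, the level is B3LYP-D3(BJ)/def2-SVP in the gas phase and the energies are given in electronic energy, unless something else is named; a barrier is counted from the minimum at the reactant end of the path. By bond order is meant the Wiberg bond order in the IAO basis, by charge the IAO charge.

Attention goes to the two ring bonds marked for breaking, the one at the carbonyl carbon and the one at the fully substituted carbon. 2% into the stretch of the path in which the bonds change, the electronic energy at B3LYP-D3(BJ)/def2-SVP in the gas phase stands at 10.0 kcal/mol above the minimum at the reactant end of the path; C5-C6 is 1.52 Å long (bond order 0.94), C1-O3 is 1.68 Å long (0.80).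

The next place to look is the top of the climb. As for its position, the transition state lies at 57% of the stretch of the path in which the bonds change. Judged by how far the bond changes have come, the transition state is late. The path runs in one stage. The climb to this saddle point amounts to a barrier in electronic energy above the minimum at the reactant end of the path at B3LYP-D3(BJ)/def2-SVP in the gas phase that comes to 39.0 kcal/mol. Beside it stands a barrier in electronic energy above the minimum at the reactant end of the path at ωB97M-V/def2-TZVP//B3LYP-D3(BJ)/def2-SVP in the gas phase that comes to 44.5 kcal/mol.

The same two ring bonds now come under view again, at the saddle point itself. 57% into the stretch of the path in which the bonds change, the electronic energy at B3LYP-D3(BJ)/def2-SVP in the gas phase stands at 39.0 kcal/mol above the minimum at the reactant end of the path; C5-C6 is 1.80 Å long (bond order 0.54), C1-O3 is 2.15 Å long (0.19). At 57% of that stretch the path is not yet at its end: the energy there lies 53.1 kcal/mol above the minimum at the product end of the path. The step has a reaction energy of -14.1 kcal/mol in electronic energy between the minima at the two ends of the path at B3LYP-D3(BJ)/def2-SVP in the gas phase.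

What remains is the question of sequence: do the two breaking bonds change together or one after the other? C1-O3 is half changed at 41% of the stretch of the path in which the bonds change, and C5-C6 is half changed at 60% of that stretch. C1-O3 is further along than C5-C6 at the transition state.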